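The reaction `C[CH:8]([CH3:2])[CH:9](N)[O:4]N>>C[CH:8]([O:4]N)[CH:9](N)[CH3:2]` has its reacting centres at two neighbouring carbons: C8 carries one hydrogen and two methyl groups, one of them with the labelled carbon C2, and C9 carries one hydrogen, an amino group and the oxygen O4. A carbon-carbon bond forms, a carbon-oxygen bond forms, a carbon-carbon bond breaks and a carbon-oxygen bond breaks: this pattern the step shares with the other members of its class, steps that start from one molecule, all from two public data sets, all recomputed at one level. For the class it counts which bonds change and which of them share an atom, nothing else in the molecule; no member has more than 10 non-hydrogen atoms.

Four atoms take part in the bond changes: C8, C9, C2 and O4. O4 is the oxygen of an aminooxy group, bonded to C9 on one side and to a nitrogen on the other. C9 thus bears two heteroatoms, a nitrogen and an oxygen. C2 is a methyl carbon with three hydrogens, and its one bond to a non-hydrogen atom is C8-C2. The neighbours of C8 other than hydrogen are all carbons. C8-C2 breaks and C9-O4 breaks; C9-C2 forms and C8-O4 forms. At the saddle point C8, C2, C9 and O4 make up a ring of four atoms. In the product, C8 bears the aminooxy group through the new bond to O4, and C9 bears the methyl group of C2 through its new carbon-carbon bond. Measured from the minimum at the reactant end of the path, the two barriers share one level, B3LYP-D3(BJ)/def2-SVP in the gas phase, which also gave geometries and harmonic frequencies; in this class one molecule passes through the saddle point. A barrier with zero-point energy is the electronic barrier plus the change in the energy that vibrations retain at absolute zero. A correction of -4.5 kcal/mol leads from this step's barrier of 88.2 kcal/mol in electronic energy to 83.7 kcal/mol with zero-point energy. 92 of this class's steps give a median correction of -4.3 kcal/mol; their middle four fifths span -5.2 kcal/mol to -3.1 kcal/mol; the step told here lies inside that range. With only the electronic barrier of a further step in hand: take off 4.3 kcal/mol, keep 1.2 kcal/mol as margin; at least four of five counted steps lay inside. Checked on this step itself: 83.9 kcal/mol from the rule, 83.7 kcal/mol from the calculation, a distance of 0.2 kcal/mol, inside the margin.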